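Exam question: describe how the reaction `Cl[C:8]#[N+:7][N-:9]c1ccccc1.c1cncc([C:4]#[CH:5])c1>>Cl[c:8]1[n:7][n:9](-c2ccccc2)[c:4](-c2cccnc2)[cH:5]1` runs along its path, from the reactant end to the product end.

Two bonds have to be made, C8-C5 and N9-C4, and the drawing marks no bond as broken outright. In `Cl[C:8]#[N+:7][N-:9]c1ccccc1`, C8 carries the chlorine and is joined to N7 by a triple bond; N7 carries the positive formal charge, and N9 carries the negative one and the phenyl ring. In `[CH:5]#[C:4]c1cccnc1`, a triple bond joins C4, which bears the pyridine ring, to C5, which bears the hydrogen. C8 and N9 are the two ends of the chain C8, N7, N9, and each of them receives a new bond, while N7 receives none. The new bonds tie that chain to the pair C4 and C5, and these five atoms make up the ring of `Cl[c:8]1[cH:5][c:4](-c2cccnc2)[n:9](-c2ccccc2)[n:7]1`. In that drawn structure the chlorine stays on C8, the phenyl ring on N9, the pyridine ring on C4 and the hydrogen on C5.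

The step drawn here, read from left to right, is a 1,3-dipolar cycloaddition of a nitrile imine to an alkyne.

The structures leave three things open: the height of the barrier, the place of the transition state on the path, and the order in which the two new bonds take shape. For the numbers that come, unless something else is named, an energy here is an electronic energy at B3LYP-D3(BJ)/def2-SVP in the gas phase and a barrier is counted from the complex of the two partners. Throughout, by bond order is meant the Wiberg bond order in the IAO basis, by charge the IAO charge.

How high is the barrier? The calculation gives a barrier of 6.0 kcal/mol above the complex of the two partners, in electronic energy at B3LYP-D3(BJ)/def2-SVP in the gas phase. Beside it stands a barrier of 9.2 kcal/mol above the complex of the two partners, in electronic energy at ωB97M-V/def2-TZVP//B3LYP-D3(BJ)/def2-SVP in the gas phase.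

Where does the transition state lie on the way? 13% of the stretch of the path in which the bonds change lies before the transition state. How far have the bond changes come at that saddle point? Judged by how far the bond changes have come at the transition state, 11% on average (under 40% early, over 60% late), the transition state is early; the per cent of the stretch says where it lies on the way, which is another measure.

Do C8-C5 and N9-C4 change together or one after the other? Along the path C8-C5 changes before N9-C4. C8-C5 has made half of its change by 37% of the stretch of the path in which the bonds change; N9-C4 has made half of its change by 66% of that stretch. Along the path the bonds change in one stage.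

The atoms to watch along the path are C8 and C5 on one side of the forming ring, N9 and C4 on the other. Once 50% of the stretch of the path in which the bonds change lies behind, the electronic energy at B3LYP-D3(BJ)/def2-SVP in the gas phase has come to 17.1 kcal/mol below the complex of the two partners; C8-C5 measures 1.67 Å (bond order 0.89), N9-C4 measures 2.35 Å (0.39). C8-C5 and N9-C4 are again the pair to read at the next point. Once 100% of that stretch lies behind, the energy has come to -82.4 kcal/mol; C8-C5 measures 1.44 Å (bond order 1.25), N9-C4 measures 1.43 Å (1.15). The path goes on beyond the point at 100% of that stretch: the energy there is still 20.3 kcal/mol above the minimum at the product end of the path. The step comes out with a -102.7 kcal/mol reaction energy between the minima at the two ends of the path, in electronic energy at B3LYP-D3(BJ)/def2-SVP in the gas phase.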